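`C[Si](C)(C)/[CH:9]=[CH:4]/[CH2:8][B:1](Cl)Cl>>C[Si](C)(C)[C@H:9]([CH:4]=[CH2:8])[B:1](Cl)Cl`

`N#Cc1cccc(/[CH:9]=[CH:4]/[CH2:8][B:1](Cl)Cl)c1>>N#Cc1cccc([C@H:9]([CH:4]=[CH2:8])[B:1](Cl)Cl)c1`

Read from left to right, both reactions drawn here are of one class: each is a 1,3-borotropic shift of an allylboron compound.

The trimethylsilyl member and the 3-cyanophenyl member share one reacting framework: a boron atom, B1, bearing two chlorine atoms, and a chain of three carbon atoms, C8, C4 and C9. In each reactant B1 is bonded to the methylene carbon C8, which is joined by a single bond to C4, and C4 is joined by a double bond to C9. In both reactions the B1-C9 bond forms and the B1-C8 bond breaks; C8-C4 rises to a double bond and C4-C9 drops to a single bond. B1 keeps both chlorine atoms, and C8 and C4 carry only hydrogen atoms besides their bonds within the framework. The one group that differs stands directly on C9, the atom that takes up the new bond to B1. In the trimethylsilyl member this group is a silicon atom with three methyl groups, bonded to C9 through silicon. In the 3-cyanophenyl member it is a benzene ring, bonded to C9 through one ring carbon, with a cyano group meta to that carbon. Each product has a terminal vinyl unit, in which C4 is double-bonded to the methylene end C8, attached to C9. There C9 bears B1, the varied group and one hydrogen atom, and it is drawn as a stereocentre.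

A gap is called only where it is larger than 1.0 kcal/mol; each structure is optimised at B3LYP-D3(BJ)/def2-SVP, and the harmonic frequencies are computed on it at the same level; the zero of both barriers is the reactant at its lowest located minimum; the barriers are given at B3LYP-D3(BJ)/def2-SVP, in the gas phase, all of them; the free energies are for 298.15 K, each molecule taken as an ideal gas at 1 atm.

The barriers in electronic energy are 21.2 kcal/mol for the trimethylsilyl member and 26.2 kcal/mol for the 3-cyanophenyl member: the two lie 5.0 kcal/mol apart, and the trimethylsilyl member has the lower barrier.

In free energy the barrier is 23.8 kcal/mol for the trimethylsilyl member and 28.4 kcal/mol for the 3-cyanophenyl member: the two lie 4.6 kcal/mol apart, and the trimethylsilyl member has the lower barrier.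

Between electronic energy and free energy the two barriers move by +2.6 kcal/mol (the trimethylsilyl member) and +2.2 kcal/mol (the 3-cyanophenyl member); the gap between the two, counted as the 3-cyanophenyl member's barrier less the trimethylsilyl member's, changes from +5.0 kcal/mol to +4.6 kcal/mol, by 0.4 kcal/mol.

Among 90 counted pairs that 91 reactions of the class form, a single barrier moves by a median of 2.5 kcal/mol, the gap of a pair by a median of 0.6 kcal/mol, signs left aside; eight of ten gaps stay within 1.0 kcal/mol; of the 56 pairs whose gap is called in electronic energy, the order in free energy is the same in 52, the reverse in none and too close to call in 4; this pair is one of those counted.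

Should a further pair of this class come up, the gap in free energy is usually found within 1.0 kcal/mol of the gap in electronic energy; against a gap's 0.6 kcal/mol, a barrier's own median move is 2.5 kcal/mol: twice as much or more; none of these numbers says how accurate the harmonic treatment is.

The gap of this pair moves by 0.4 kcal/mol, which lies within the 1.0 kcal/mol that covers eight cases of ten; the trimethylsilyl member has the lower barrier in electronic energy and in free energy alike: the order holds.

How often such an estimate holds was counted on some computed cases of the class; for further cases it may hold less often.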